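How high is the barrier of this step, and what does "the barrier" mean when one saddle point can carry several numbers?

Start with what is drawn: `CC[C:6](=O)[O:1]/[CH:7]=[N:2]/CC#N>>CC[C:6](=O)[N:2](CC#N)[CH:7]=[O:1]`. On the left, C6 carries an ethyl group and a carbonyl oxygen and is joined to O1. O1 sits on C7, a carbon with one hydrogen that is double-bonded to N2, and N2 bears the cyanomethyl group. Reading across, N2-C6 forms and O1-C6 breaks, C7-O1 rises to a double bond and C7-N2 drops to a single bond.

The step drawn here, read from left to right, is a Mumm rearrangement.

The forecaster pictured N2 attacking the electrophilic C6 through a cyclic transition state holding N2, C7, O1 and C6. It reasoned that the cyanomethyl group would make N2 a poorer nucleophile and raise the barrier somewhat. It argued that the narrow angle of approach would add to the climb. It thought the carbonyl oxygen on C6 would absorb the developing charge and ease that cost. The forecaster expected the step to run downhill because nitrogen should delocalise into the carbonyl better than oxygen.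

Everything from here on rests on the setting, unless another is named: electronic energy, ωB97M-V/def2-TZVP//B3LYP-D3(BJ)/def2-SVP, the gas phase, with a barrier measured from the reactant at its lowest located minimum. Counted that way, the calculation finds a 22.4 kcal/mol barrier at ωB97M-V/def2-TZVP//B3LYP-D3(BJ)/def2-SVP in the gas phase, in electronic energy, above the reactant at its lowest located minimum. The blind forecast of 31.0 kcal/mol for the barrier in electronic energy above the reactant at its lowest located minimum at ωB97M-V/def2-TZVP//B3LYP-D3(BJ)/def2-SVP in the gas phase came out 8.6 kcal/mol too high.

Now walk through the kinds of energy. With zero-point energy the figure becomes a 21.8 kcal/mol barrier at ωB97M-V/def2-TZVP//B3LYP-D3(BJ)/def2-SVP in the gas phase, in electronic energy with zero-point energy, above the reactant at its lowest located minimum. Enthalpy comes next, with a 21.4 kcal/mol barrier at ωB97M-V/def2-TZVP//B3LYP-D3(BJ)/def2-SVP in the gas phase, in enthalpy, above the reactant at its lowest located minimum. Harmonic free energy stands at a 22.8 kcal/mol barrier at ωB97M-V/def2-TZVP//B3LYP-D3(BJ)/def2-SVP in the gas phase, in free energy (harmonic, 1 atm), above the reactant at its lowest located minimum. Treating the low modes after Grimme brings a 22.5 kcal/mol barrier at ωB97M-V/def2-TZVP//B3LYP-D3(BJ)/def2-SVP in the gas phase, in free energy (low modes after Grimme, 1 atm), above the reactant at its lowest located minimum.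

The standard state says at which pressure or concentration each species is taken to stand when its free energy is counted; for dissolved species it is a fixed concentration. On the concentration reference, the harmonic treatment yields a 22.8 kcal/mol barrier at ωB97M-V/def2-TZVP//B3LYP-D3(BJ)/def2-SVP in the gas phase, in free energy (harmonic, 1 M), above the reactant at its lowest located minimum. The low-mode treatment on that reference yields a 22.5 kcal/mol barrier at ωB97M-V/def2-TZVP//B3LYP-D3(BJ)/def2-SVP in the gas phase, in free energy (low modes after Grimme, 1 M), above the reactant at its lowest located minimum.

Then there is the question of where the count begins. Every barrier so far starts from the reactant at its lowest located minimum. The reactant end of the path is a starting point of its own, and from it the calculation reports a 20.3 kcal/mol barrier at ωB97M-V/def2-TZVP//B3LYP-D3(BJ)/def2-SVP in the gas phase, in electronic energy, above the minimum at the reactant end of the path.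

Where does the step lead? The step shows a -16.0 kcal/mol reaction energy at ωB97M-V/def2-TZVP//B3LYP-D3(BJ)/def2-SVP in the gas phase, in electronic energy, between the minima at the two ends of the path. It also shows a -19.5 kcal/mol reaction energy at B3LYP-D3(BJ)/def2-SVP in the gas phase, in electronic energy, between the minima at the two ends of the path. It carries a -16.5 kcal/mol reaction energy at ωB97M-V/def2-TZVP//B3LYP-D3(BJ)/def2-SVP in the gas phase, in electronic energy, between the reactant and the product, each at its lowest located minimum. The blind forecast of -18.0 kcal/mol for the reaction energy in electronic energy between the reactant and the product, each at its lowest located minimum at ωB97M-V/def2-TZVP//B3LYP-D3(BJ)/def2-SVP in the gas phase came out 1.5 kcal/mol too low, which counts as a hit.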